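How do I read this reaction, and what can be said of its barrier: `C[N+:2](C)([O-:3])[CH2:7]/[CH:8]=[CH:6]/c1ccc(C#N)cc1>>C[N:2](C)[O:3][C@@H:6](c1ccc(C#N)cc1)[CH:8]=[CH2:7]`?

Start with the bonds to be made and broken: C6-O3 forms and C7-N2 breaks. As drawn, from left to right, this step is a [2,3]-Meisenheimer rearrangement of an allylic amine oxide.

Now take the reactant group by group. It is neutral overall and carries two formal charges: N2 is positive and its oxygen, O3, is negative. N2 bears four substituents: O3, two methyl groups and the allylic chain, which is attached through the methylene carbon C7. C7 is joined to C8, and C8 is joined to C6 by a double bond, drawn trans. C6 carries one hydrogen and a benzene ring, and that ring has a cyano group para to C6.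

Read along the connections and you get an open run of five atoms: O3, N2, C7, C8 and C6. O3 stands at one end of this run and C6 at the other. The new bond C6-O3 links those two ends, and C7-N2 lies inside the run. The allylic chain changes its bonding in the same step: C8-C7 rises to a double bond and C6-C8 drops to a single bond.

What is new in the product is the bond C6-O3 and a terminal double bond. C6 now bears O3, its hydrogen, the benzene ring and C8, and it is drawn as a stereocentre. C7 is a methylene end, doubly bonded to C8. N2 is now neutral and bears its two methyl groups and O3, and the two formal charges are gone. The nitrogen-oxygen bond is present on both sides, and the benzene ring keeps its cyano group.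

In this class one molecule passes through the saddle point; level, geometries and harmonic frequencies: B3LYP-D3(BJ)/def2-SVP; an ideal gas, 298.15 K, 1 atm; barriers count from the reactant at its lowest located minimum. A Gibbs free energy of activation adds to the electronic barrier the changes in zero-point energy, thermal enthalpy and, times minus the temperature, entropy. This reaction's barrier: 9.7 kcal/mol in electronic energy, 8.1 kcal/mol in free energy; the correction is -1.6 kcal/mol. In the 33 reactions counted for this class the median correction is -0.9 kcal/mol, four in five from -1.8 kcal/mol to -0.3 kcal/mol; here it lies inside that range. For a further reaction of the class: its electronic barrier less 0.9 kcal/mol, margin 0.9 kcal/mol: enough in at least four of five counted reactions. Here: 9.7 kcal/mol less 0.9 kcal/mol leaves 8.8 kcal/mol, against 8.1 kcal/mol computed: 0.7 kcal/mol apart, inside the margin. This step's electronic barrier is better taken from ωB97M-V/def2-TZVP, which on the same geometries gives 21.9 kcal/mol.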